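A student asks: how far does the barrier of this step differ from one level of theory to the next?

Let us start with the drawing: `COC(OC)/[CH:3]=[CH:2]/[CH2:5][Si:9](F)(F)F>>COC(OC)[C@H:3]([CH:2]=[CH2:5])[Si:9](F)(F)F`. On the left, Si9 carries three fluorine atoms and sits on the methylene carbon C5. C5 is joined to C2, C2 is double-bonded to C3, and C3 carries a hydrogen and a dimethoxymethyl group. On the right, Si9 sits on C3, next to that same dimethoxymethyl group, and the carbons C2 and C5 now make up a vinyl group. Reading across, the new bond Si9-C3 forms and Si9-C5 breaks. In the drawing, C5-C2 rises to a double bond and C2-C3 drops to a single bond.

As drawn, from left to right, this step is a 1,3-silyl shift of an allylsilane.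

Two questions are open. How high is the barrier between these two structures? And how far does that number differ from one level to another, for the barrier and for the reaction energy?

The saddle point and the minima on both sides were optimised at B3LYP-D3(BJ)/def2-SVP, and that is the geometry's own level. Every other level in this answer is a single point on those same geometries.

One convention comes in now: the level here is B3LYP-D3(BJ)/def2-SVP in the gas phase and the kind of energy electronic energy, save where another is named; a barrier is measured from the reactant at its lowest located minimum. The step between the two structures has a barrier above the reactant at its lowest located minimum, in electronic energy at B3LYP-D3(BJ)/def2-SVP in the gas phase that comes to 43.9 kcal/mol. For the two ends of the step, the calculation gives a reaction energy of 1.4 kcal/mol between the reactant and the product, each at its lowest located minimum, in electronic energy at B3LYP-D3(BJ)/def2-SVP in the gas phase.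

Take the basis sets one at a time, beginning with the same functional and a second basis set. On those same geometries, the step has a barrier above the reactant at its lowest located minimum, in electronic energy at B3LYP-D3(BJ)/def2-TZVP//B3LYP-D3(BJ)/def2-SVP in the gas phase that comes to 47.9 kcal/mol. From B3LYP-D3(BJ)/def2-SVP to B3LYP-D3(BJ)/def2-TZVP//B3LYP-D3(BJ)/def2-SVP the barrier, counted from the reactant at its lowest located minimum, rises by 4.0 kcal/mol; both barriers are in electronic energy in the gas phase. The two ends of the step now stand at a reaction energy of 3.8 kcal/mol between the reactant and the product, each at its lowest located minimum, in electronic energy at B3LYP-D3(BJ)/def2-TZVP//B3LYP-D3(BJ)/def2-SVP in the gas phase.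

Another functional comes next, and it comes with two basis sets, taken one after the other. With the first of them, the step shows a barrier above the reactant at its lowest located minimum, in electronic energy at M06-2X/6-31G(d)//B3LYP-D3(BJ)/def2-SVP in the gas phase that comes to 42.5 kcal/mol. From B3LYP-D3(BJ)/def2-SVP to M06-2X/6-31G(d)//B3LYP-D3(BJ)/def2-SVP the barrier, counted from the reactant at its lowest located minimum, falls by 1.4 kcal/mol; both barriers are in electronic energy in the gas phase. Between the two ends stands a reaction energy of 1.2 kcal/mol between the reactant and the product, each at its lowest located minimum, in electronic energy at M06-2X/6-31G(d)//B3LYP-D3(BJ)/def2-SVP in the gas phase.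

The second basis set brings a barrier above the reactant at its lowest located minimum, in electronic energy at M06-2X/def2-TZVP//B3LYP-D3(BJ)/def2-SVP in the gas phase that comes to 44.3 kcal/mol. From B3LYP-D3(BJ)/def2-SVP to M06-2X/def2-TZVP//B3LYP-D3(BJ)/def2-SVP the barrier, counted from the reactant at its lowest located minimum, moves by 0.4 kcal/mol, which counts as about the same; both barriers are in electronic energy in the gas phase. For the two ends, the same geometries give a reaction energy of 3.3 kcal/mol between the reactant and the product, each at its lowest located minimum, in electronic energy at M06-2X/def2-TZVP//B3LYP-D3(BJ)/def2-SVP in the gas phase.

Two further levels remain, each with its own functional and basis set. The same geometries now yield a barrier above the reactant at its lowest located minimum, in electronic energy at PBE0-D3(BJ)/def2-TZVP//B3LYP-D3(BJ)/def2-SVP in the gas phase that comes to 43.3 kcal/mol. From B3LYP-D3(BJ)/def2-SVP to PBE0-D3(BJ)/def2-TZVP//B3LYP-D3(BJ)/def2-SVP the barrier, counted from the reactant at its lowest located minimum, moves by 0.6 kcal/mol, which counts as about the same; both barriers are in electronic energy in the gas phase. The two ends of the step come out with a reaction energy of 4.2 kcal/mol between the reactant and the product, each at its lowest located minimum, in electronic energy at PBE0-D3(BJ)/def2-TZVP//B3LYP-D3(BJ)/def2-SVP in the gas phase.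

The remaining level closes the round. The same geometries now carry a barrier above the reactant at its lowest located minimum, in electronic energy at ωB97X-D/6-311+G(d,p)//B3LYP-D3(BJ)/def2-SVP in the gas phase that comes to 46.0 kcal/mol. Between the two ends lies a reaction energy of 3.2 kcal/mol between the reactant and the product, each at its lowest located minimum, in electronic energy at ωB97X-D/6-311+G(d,p)//B3LYP-D3(BJ)/def2-SVP in the gas phase. From B3LYP-D3(BJ)/def2-SVP to ωB97X-D/6-311+G(d,p)//B3LYP-D3(BJ)/def2-SVP the barrier, counted from the reactant at its lowest located minimum, rises by 2.1 kcal/mol; both barriers are in electronic energy in the gas phase.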